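`C=CC(=O)[CH:2]([CH:9]=C)[NH2:8]`

Three atoms make up the ring in which bonds form and break: C2, H2 and C9. In the reactant `C=CC(=O)[CH:2]([CH:9]=C)[NH2:8]` two sides of this triangle are bonds already. C2 carries H2, and C2 carries the vinyl carbon C9. The third side, between C9 and H2, is open.

What has to change can be read from the whole reaction, `C=CC(=O)[CH:2]([CH:9]=C)[NH2:8]>>C=CC(=O)[C-:2]=[NH2+:8].C=[CH2:9]`. C9-H2 forms. C2-H2 breaks, and C2-C9 breaks as well. The hydrogen moves from C2 to its neighbour C9, and the vinyl group leaves with it as ethene, `C=C`. What remains is `C=CC(=O)[C-:2]=[NH2+:8]`, in which C2 is drawn with a negative charge and N8 with a positive one. The bond C2-N8, single in the reactant, rises to a double bond. The acryloyl group on C2 is drawn the same on both sides of the arrow.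

Several things are open. How high is the climb? Where on the way does the top lie? How long are the three sides of the triangle at the points that can be inspected, and how much bonding does each side still hold or already hold there?

Two conventions come in ahead of any number. On bonding, the bond orders are of Wiberg's kind, in the IAO basis. On energies, what follows is electronic energy at B3LYP-D3(BJ)/def2-SVP in the gas phase wherever nothing else is named, with each barrier counted from the minimum at the reactant end of the path.

Start on the reactant side of the stretch and look at the triangle there, side by side. The calculation gives a point where, 24% into the stretch of the path in which the bonds change, the electronic energy at B3LYP-D3(BJ)/def2-SVP in the gas phase stands at 58.4 kcal/mol above the minimum at the reactant end of the path; C9-H2 is 1.65 Å long (bond order 0.12), C2-H2 is 1.12 Å long (0.79), C2-C9 is 2.04 Å long (0.62).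

Where is the top of the path? According to the calculation, the transition state lies at 41% of the stretch of the path in which the bonds change. A second way to place it looks at the bonds themselves, and judged by how far the bond changes have come, the transition state is central.

How do the three sides of the triangle stand with respect to their own changes? For the new bond the calculation finds that C9-H2 reaches half of its change at 41% of the stretch of the path in which the bonds change. For the bond of the hydrogen to its old carbon, C2-H2 reaches half of its change at 41% of that stretch. For the carbon-carbon side of the ring, C2-C9 reaches half of its change at 33% of that stretch.

Does the path pause anywhere, with a stretch of its own for one of the changes? The calculation finds that the path runs in one stage.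

Now look beyond the top, again at all three sides, with the hydrogen between its two carbons as the thing to watch. In the calculation, 49% into the stretch of the path in which the bonds change, the electronic energy at B3LYP-D3(BJ)/def2-SVP in the gas phase stands at 67.7 kcal/mol above the minimum at the reactant end of the path; C9-H2 is 1.17 Å long (bond order 0.62), C2-H2 is 1.40 Å long (0.30), C2-C9 is 2.21 Å long (0.25).

What remains is the height of the climb. At the geometry's own level the calculation gives a 68.5 kcal/mol barrier in electronic energy above the minimum at the reactant end of the path at B3LYP-D3(BJ)/def2-SVP in the gas phase. With the energy taken again on the same geometries, it gives a 73.3 kcal/mol barrier in electronic energy above the minimum at the reactant end of the path at ωB97M-V/def2-TZVP//B3LYP-D3(BJ)/def2-SVP in the gas phase.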